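The bonds first, in this step: `O=C(c1ccccc1)n1ccc2c1CCC[C:4]2=[O:1].[RuH:5]<-1<-2<-3<-4<-56(<-[c]7(C)[cH]5[c]4([cH]1[c]3([cH]72)C)C)<-[NH:3](CC[O]6)C>>O=C(c1ccccc1)n1ccc2c1CCC[C@@H:4]2[OH:1].[Ru:5]<-1<-2<-3<-4<-56(<-[c]7(C)[cH]5[c]1(C)[cH]4[c]2(C)[cH]73)[O]CC[N:3]6C`. As the drawing has it, C4-H5 and O1-H3 form while Ru5-H5 and N3-H3 break. What happens here is the reduction of a carbonyl group by a ruthenium hydride and the amine bound beside it. C4 is the ketone carbon, in a six-membered ring fused to a pyrrole that carries a benzoyl group on its nitrogen. Arrows mark ligand atoms that lend electrons to the metal, and arrows from neighbouring carbons stand together for one side-on hold. In the starting complex Ru5 carries mesitylene and an amino alkoxide. H5 is the hydride on Ru5, and H3 sits on N3, the amine nitrogen, which also bears a methyl group. The source of the structures and energies is OrbMol v2 (a neural network potential). The two drawn molecules form one complex at the start and at the end.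

The forecaster saw the drawing, the kind of step, the method and a note on the starting form, but no number. The forecaster reasoned that the electron-rich mesitylene and the alkoxide oxygen pushed the hydride on Ru5, and that H3 was acidic enough to hold O1, giving a hydrogen-bonded pair at the start with C4 near H5. It judged the ketone less willing than a simple aryl ketone, as the pyrrole ring donated into it, an effect the benzoyl group softened without removing. It reasoned that delivering the hydride destroyed this donation, and it expected some uphill character. It expected donation from nitrogen and oxygen and the arene to support the metal at the end, with the freed alcohol still hydrogen-bonded to it, yet it still placed the end above the start. It judged the climb modest, as the hydrogen bond organised the ring of atoms in advance. It expected the hydride to lead, with H3 moving mostly after the saddle point, and it reasoned that an uphill step made the saddle point somewhat late for the hydride.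

OrbMol v2 aims to copy ωB97M-V/def2-TZVPD, and a small network trained at this level on like steps corrected its electronic energies. Electronic energies hold no zero-point energy, while a hydrogen moves in this step. The zero is the first minimum, with gas-phase electronic energy. The step takes a climb of 19.4 kcal/mol to the saddle point. The start is one located arrangement of the partners, in one conformer, which need not be the lowest. The guess of 10.0 kcal/mol for the barrier turned out 9.4 kcal/mol too low. The end lies 6.3 kcal/mol above the start. That leaves 13.1 kcal/mol for the reverse step. The guess of 6.0 kcal/mol for end minus start was 0.3 kcal/mol too low.

Now the atoms in motion. No bond lengths are given for the start and the end, as too few were checked. C4-H5 measures 1.21 Å in the transition structure, and Ru5-H5 is 1.90 Å in the transition structure. On C4-H5 at the transition state the forecaster named 1.55 Å, which is 0.34 Å too long. For Ru5-H5 at the transition state the forecast came to 1.72 Å, 0.18 Å too short. The proton comes next. N3-H3 is 1.14 Å in the transition structure, and at the saddle point O1-H3 is 1.38 Å. The hydride still bridges metal and carbon at the saddle point, nearer to carbon, while the proton is on the move. Then the frame around them. O1-C4 measures 1.33 Å at the saddle point, and Ru5-N3 is 2.11 Å at the saddle. The angle Ru5-H5-C4 measures 156° at the transition state, and the angle N3-H3-O1 measures 169° in the transition state. A stop on the way, at an ion pair in which only the hydride has moved, is not ruled out by this method, and it would mean a second saddle point.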